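The reactant `C[C:8]1=[C:6](c2cc(F)cc(F)c2)[O:4][C:7](=[O:10])[C:2]1=[O:3]` is a five-membered ring of C8, C6, O4, C7 and C2. C8 carries a methyl group and C6 a difluorophenyl group, and the double bond of the ring joins these two carbons. O4 is the ring oxygen, bonded to C6 and to C7. C7 carries O10 and C2 carries O3, and C7 and C2 are bonded to each other, so two carbonyl carbons stand side by side in the ring.

The step as drawn is `C[C:8]1=[C:6](c2cc(F)cc(F)c2)[O:4][C:7](=[O:10])[C:2]1=[O:3]>>C[C:8]([C:6](c1cc(F)cc(F)c1)=[O:4])=[C:2]=[O:3].[C-:7]#[O+:10]`. The step drawn here, read from left to right, is a loss of carbon monoxide from a furan-2,3-dione to an alpha-oxoketene.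

Two bonds must break, O4-C7 and C7-C2, and C7 leaves with O10 as carbon monoxide. O4-C6 rises to a double bond, C8-C6 drops to a single bond, C2-C8 rises to a double bond, and C7-O10 rises to a triple bond. The ring is open in the product, and the methyl and difluorophenyl groups stay where they were drawn.

The saddle point and the minima on both sides were optimised at B3LYP-D3(BJ)/def2-SVP in the gas phase, and every other level in this discussion is a single point on those geometries. What does each of those levels do to the barrier of this step? How high does the barrier stand at each of them? Barriers are counted from the reactant at its lowest located minimum; unless something else is named they are given in electronic energy, in the gas phase, at B3LYP-D3(BJ)/def2-SVP.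

The shifts come one level at a time. In the first single point, set against B3LYP-D3(BJ)/def2-SVP, M06-2X/6-311+G(d,p)//B3LYP-D3(BJ)/def2-SVP lowers the barrier, counted from the reactant at its lowest located minimum, by 2.6 kcal/mol, both in electronic energy in the gas phase. The second single point brings another functional and another basis set. There, set against B3LYP-D3(BJ)/def2-SVP, PBE0-D3(BJ)/def2-TZVP//B3LYP-D3(BJ)/def2-SVP raises the barrier, counted from the reactant at its lowest located minimum, by 3.4 kcal/mol, both in electronic energy in the gas phase. The third keeps the basis set of the optimisation and changes the functional. In that case, set against B3LYP-D3(BJ)/def2-SVP, ωB97X-D/def2-SVP//B3LYP-D3(BJ)/def2-SVP raises the barrier, counted from the reactant at its lowest located minimum, by 4.0 kcal/mol, both in electronic energy in the gas phase.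

What, then, are the barriers themselves, taken in the same order of levels? In the calculation, keeping the structures of the saddle point and of the minima on both sides as B3LYP-D3(BJ)/def2-SVP gave them, the barrier in electronic energy above the reactant at its lowest located minimum in the gas phase is 35.1 kcal/mol at B3LYP-D3(BJ)/def2-SVP, 32.5 kcal/mol at M06-2X/6-311+G(d,p), 38.5 kcal/mol at PBE0-D3(BJ)/def2-TZVP and 39.1 kcal/mol at ωB97X-D/def2-SVP.

A further question concerns the two sides of the step alone: what energy separates the reactant from the alpha-oxoketene and carbon monoxide? For the level of the optimisation, the calculation arrives at a reaction energy of 24.5 kcal/mol in electronic energy between the separate, relaxed molecules of the two sides at B3LYP-D3(BJ)/def2-SVP in the gas phase. The first single point yields a reaction energy of 15.0 kcal/mol in electronic energy between the separate, relaxed molecules of the two sides at M06-2X/6-311+G(d,p)//B3LYP-D3(BJ)/def2-SVP in the gas phase. Next comes a reaction energy of 26.5 kcal/mol in electronic energy between the separate, relaxed molecules of the two sides at PBE0-D3(BJ)/def2-TZVP//B3LYP-D3(BJ)/def2-SVP in the gas phase. The third single point yields a reaction energy of 25.3 kcal/mol in electronic energy between the separate, relaxed molecules of the two sides at ωB97X-D/def2-SVP//B3LYP-D3(BJ)/def2-SVP in the gas phase.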